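Two bonds have to be made in `COC(=O)[C:4](S(C)(=O)=O)=[N+:6]=[N-:9].C[C:3]#[C:8]Br>>COC(=O)[C@:4]1(S(C)(=O)=O)[N:6]=[N:9][C:3](C)=[C:8]1Br`: C4-C8 and N9-C3. No drawn bond breaks outright. C4-N6 drops to a single bond, and C8-C3, a triple bond on the left, drops to a double bond. C4 carries the ester group and the methylsulfonyl group on both sides of the arrow, C3 keeps its methyl group and C8 its bromine. Read round the product, C4, N6, N9, C3 and C8 make up a ring of five atoms.

As drawn, from left to right, this step is a 1,3-dipolar cycloaddition of a diazo compound to an alkyne.

The structure of the saddle point comes from an optimisation at B3LYP-D3(BJ)/def2-SVP in the gas phase, and the minima on both sides come from that same level. At the saddle point the reacting atoms form a ring of five atoms, and the carbonyl group on C4 is s-trans. Two further levels, B3LYP/6-31G(d) and PBE0-D3(BJ)/def2-SVP, enter as single points on these structures. How high is the barrier at each of the three levels? And what reaction energy does each one give?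

The setting, unless another is named: electronic energy, B3LYP-D3(BJ)/def2-SVP, the gas phase, with a barrier measured from the separated molecules.

Start with the level that produced the structures. The step faces a 16.6 kcal/mol barrier above the separated molecules, in electronic energy at B3LYP-D3(BJ)/def2-SVP in the gas phase. Now comes the first single point, on the same saddle point and the same minima. Here the step faces a 26.2 kcal/mol barrier above the separated molecules, in electronic energy at B3LYP/6-31G(d)//B3LYP-D3(BJ)/def2-SVP in the gas phase. The second single point remains, and the calculation assigns the step a 17.5 kcal/mol barrier above the separated molecules, in electronic energy at PBE0-D3(BJ)/def2-SVP//B3LYP-D3(BJ)/def2-SVP in the gas phase.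

What lies between the two ends of the step, the separated reactants and the finished ring? The levels come in the same order. The step has a reaction energy that comes to -53.8 kcal/mol between the separate, relaxed molecules of the two sides, in electronic energy at B3LYP-D3(BJ)/def2-SVP in the gas phase. The first single point yields a reaction energy that comes to -43.7 kcal/mol between the separate, relaxed molecules of the two sides, in electronic energy at B3LYP/6-31G(d)//B3LYP-D3(BJ)/def2-SVP in the gas phase. The second single point yields a reaction energy that comes to -60.2 kcal/mol between the separate, relaxed molecules of the two sides, in electronic energy at PBE0-D3(BJ)/def2-SVP//B3LYP-D3(BJ)/def2-SVP in the gas phase.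

How far does each single-point barrier stand from the value at the level of the optimisation? Going from B3LYP-D3(BJ)/def2-SVP to B3LYP/6-31G(d)//B3LYP-D3(BJ)/def2-SVP, in electronic energy in the gas phase, raises the barrier, counted from the separated molecules, by 9.6 kcal/mol. For the second single point, going from B3LYP-D3(BJ)/def2-SVP to PBE0-D3(BJ)/def2-SVP//B3LYP-D3(BJ)/def2-SVP, in electronic energy in the gas phase, moves the barrier, counted from the separated molecules, by 0.9 kcal/mol: the two values count as about the same.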